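When a single group on an alkyne carbon is varied in a ring closure, what at the transition state goes along with the barrier?

The difluoromethyl member shows the reaction as drawn: `O=[C:4]=[C:9](Cl)Cl.FC(F)[C:5]#[C:1]C(F)(F)F>>O=[C:4]1[C:9](Cl)(Cl)[C:5](C(F)F)=[C:1]1C(F)(F)F`. All four members start from the same partner, `O=[C:4]=[C:9](Cl)Cl`, in which C4 carries the oxygen and C9 carries the two chlorine atoms. The other partner in every member is an alkyne with a trifluoromethyl group on C1. Two bonds form, C9-C5 and C4-C1, and C9-C4 drops to a single bond. The triple bond between C5 and C1 becomes the double bond of the new ring. Each product holds a four-membered ring of four carbon atoms, with a ketone group on one ring carbon and two chlorine atoms on its neighbour. Read around the ring, the atoms run C4, C9, C5, C1 and back to C4. The trifluoromethyl group therefore stands beside the ketone carbon, and the varied group stands beside the carbon with the two chlorine atoms.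

The members differ in one place only, the group on C5, which is bonded directly to a reacting atom. The alkynes are `FC(F)[C:5]#[C:1]C(F)(F)F`, `CC(C)C[C:5]#[C:1]C(F)(F)F`, `CC[C:5]#[C:1]C(F)(F)F` and `N#CC[C:5]#[C:1]C(F)(F)F`. Two groupings can be read off these drawings. In the isobutyl, ethyl and cyanomethyl members, a methylene carbon is bonded to C5, and the three differ one atom further out: a branched end, a methyl end and a cyano group. In the difluoromethyl member, two fluorine atoms sit on the carbon bonded to C5. By composition, the ethyl and isobutyl groups hold carbon and hydrogen alone, whereas the cyanomethyl and difluoromethyl groups also hold nitrogen or fluorine.

How high is the climb to the transition state in each member? What follows is electronic energy at ωB97M-V/def2-TZVP on geometries from B3LYP-D3(BJ)/def2-SVP in the gas phase, with each barrier counted from the complex of the two partners, wherever nothing else is named. In rising order of the barrier in electronic energy above the complex of the two partners at ωB97M-V/def2-TZVP//B3LYP-D3(BJ)/def2-SVP in the gas phase: the ethyl member, 20.3 kcal/mol, and the isobutyl member, 20.4 kcal/mol, about the same; the cyanomethyl member, 26.6 kcal/mol, and the difluoromethyl member, 27.4 kcal/mol, about the same. Across the series the calculation returns a range of 7.1 kcal/mol between the lowest and the highest value of the barrier in electronic energy above the complex of the two partners at ωB97M-V/def2-TZVP//B3LYP-D3(BJ)/def2-SVP in the gas phase in the series. Beside this comes a range of 4.9 kcal/mol between the lowest and the highest value of the barrier in electronic energy above the complex of the two partners at B3LYP-D3(BJ)/def2-SVP in the gas phase in the series.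

How far has each of the two new bonds come at the saddle point? Bond orders are Wiberg bond orders in the IAO basis and charges are IAO charges, at B3LYP-D3(BJ)/def2-SVP. The transition state is early in all four members. Among the two groups of carbon and hydrogen alone, C9-C5 has made 8% of its change in bond order at the transition state of the ethyl member, and C4-C1 has made 41% of its change in bond order. The branched group gives a second pair of values: C9-C5 has made 7% of its change in bond order at the transition state of the isobutyl member, and C4-C1 has made 40% of its change in bond order. With a cyano group in the chain, C9-C5 has made 10% of its change in bond order at the transition state of the cyanomethyl member, and C4-C1 has made 44% of its change in bond order. With fluorine in the group, C9-C5 has made 11% of its change in bond order at the transition state of the difluoromethyl member, and C4-C1 has made 43% of its change in bond order.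

The charges come next, beginning with the two carbons of the partner common to all members. The optimised saddle points carry a charge of -0.21 e on C9 at the transition state of the ethyl member and a charge of 0.31 e on C4. The corresponding pair elsewhere in the series is a charge of -0.19 e on C9 at the transition state of the difluoromethyl member and a charge of 0.32 e on C4.

The alkyne carbons remain, and C5 is the one that bears the varied group. In rising order of the charge on C5 at the transition state: the difluoromethyl member, 0.06 e; the cyanomethyl member, 0.11 e; the ethyl member, 0.14 e, and the isobutyl member, 0.14 e, about the same. Does the barrier go along with the charge on C5 at the transition state?

Among the four members, in every pair that differs in both, the lower barrier in electronic energy above the complex of the two partners at ωB97M-V/def2-TZVP//B3LYP-D3(BJ)/def2-SVP in the gas phase goes with the more positive charge on C5 at the transition state.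

The neighbouring carbon C1 bears the trifluoromethyl group in every member. In rising order of the charge on C1 at the transition state: the ethyl member, -0.10 e, and the isobutyl member, -0.10 e, about the same; the cyanomethyl member, -0.07 e, and the difluoromethyl member, -0.05 e, about the same. Does the barrier go along with the charge on C1 at the transition state?

Among the four members, in every pair that differs in both, the lower barrier in electronic energy above the complex of the two partners at ωB97M-V/def2-TZVP//B3LYP-D3(BJ)/def2-SVP in the gas phase goes with the more negative charge on C1 at the transition state.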